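`FC(F)(F)[C:9]#[N+:5][S-:4].N#CC/[N:3]=[CH:2]/c1ccccc1`

In this case a trifluoromethyl group sits on C9 of the nitrile sulfide `FC(F)(F)[C:9]#[N+:5][S-:4]`, while the imine `N#CC/[N:3]=[CH:2]/c1ccccc1` carries a phenyl group and a hydrogen on C2 and a cyanomethyl group on N3; the product side is the one molecule `N#CC[N:3]1[C:9](C(F)(F)F)=[N:5][S:4][C@H:2]1c1ccccc1`. As drawn, from left to right, this step is a 1,3-dipolar cycloaddition of a nitrile sulfide to an imine.

In the nitrile sulfide, C9 is triply bonded to N5, which bears a formal positive charge, and S4 at the end of the chain bears a formal negative charge. The imine has a double bond between N3 and C2. The product is a neutral molecule with no formal charges drawn, and it holds a five-membered ring. The ring members run from N3 through C9, N5 and S4 to C2, which is bonded back to N3. Two bonds form: C9-N3 joins the carbon of the nitrile sulfide to the imine nitrogen, and S4-C2 joins the sulfur to the imine carbon. No bond breaks as drawn. C9-N5, triple in the reactant, is a double bond in the product, and N3-C2 drops to a single bond. In the product, C9 bears the trifluoromethyl group alongside N3 and N5. N3 has three single bonds, to C9, to C2 and to the cyanomethyl group, and S4 has two, to N5 and to C2. C2 has four single bonds, to N3, S4, the phenyl group and hydrogen, and it is drawn as a stereocentre with one defined configuration.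

Each reaction energy is taken between the separate, relaxed molecules of the two sides; both levels are run on one set of geometries, from B3LYP-D3(BJ)/def2-SVP; all energies are electronic energies in the gas phase. This step's reaction energy reads -49.7 kcal/mol at M06-2X/def2-TZVP and -54.4 kcal/mol at ωB97M-V/def2-TZVP; that is a shift of -4.7 kcal/mol. Within the class, over 71 counted steps, the median shift is -4.5 kcal/mol, with eight of ten between -5.2 kcal/mol and -3.7 kcal/mol; this step, one of those counted, lies inside that span. With a further step of this class in hand, the reaction energy at ωB97M-V/def2-TZVP is estimated as the one at M06-2X/def2-TZVP less 4.5 kcal/mol, give or take 0.8 kcal/mol, as far as that span reaches from the median; such a margin covers the move from one level to the other and says nothing of the error left at the second. Applied to this step, the rule turns -49.7 kcal/mol into -54.2 kcal/mol (less 4.5 kcal/mol), against -54.4 kcal/mol at ωB97M-V/def2-TZVP; the two values lie 0.2 kcal/mol apart, inside the margin; the rule aside, 4.7 kcal/mol separates the value at M06-2X/def2-TZVP from the value at ωB97M-V/def2-TZVP.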